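Same on both sides of this step: every bond, every ring and every substituent, with the start and the end drawn alike. Structures and energies were computed with OrbMol v2 (a neural network potential). What changes is the turn about a single ring-to-ring bond in each molecule, and I want to read that turn off the drawing before touching any energy. Each shows a rotation around the bond linking two aromatic rings, through the plane. What to watch in each case is which atoms on one ring meet which atoms on the other as the rings go through.

First is `[c:7]1([c:6]([c:4]([C:2](OCC)=O)sc1SC(C)C)-[c:5]1[cH:3]cc(OC)c[c:1]1OC)C#N`, compound P, a thiophene ring with an ethyl ester, a cyano group and an isopropylsulfanyl group, joined at C6-C5 to a benzene ring with methoxy groups. The ring sulfur is bonded to C4, and the second methoxy group sits on the far side of the benzene ring, away from the axis. Around C6-C5 of compound P, C4 bears an acyl carbon, C7 bears a cyano group, C1 bears a methoxy group and C3 bears a hydrogen. In the flat form of compound P C4 lines up with C3, and C7 with C1.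

Next is `[nH]1c([c:17]([C:12](Nc2ccccc2)=O)[c:14](-[c:16]2[cH:13]ccc[c:10]2Br)[c:9](c1=O)[C:11]#N)C`, compound Q, a pyridone ring with a methyl group, a cyano group and a phenyl amide, with the bond C14-C16 leading out to a bromophenyl ring. The ring nitrogen carries a hydrogen, with the ring carbonyl beside it. Next to the axis of compound Q, C17 bears an acyl carbon, C9 bears a cyano group, C13 bears a hydrogen and C10 bears a bromine. In the flat form of compound Q C9 lines up with C13, and C17 with C10.

Last is `c1cc[cH:19][c:24](-[c:22]2[cH:25]c([nH]c([c:23]2C#N)=O)-c2ccsc2)[c:18]1[O:21]C`, compound R, again a pyridone ring, this time with a cyano group and a thiophene ring as substituents, joined at C24-C22 to a methoxyphenyl ring. The thiophene ring stands on the carbon between the ring nitrogen and C25. Of the four atoms beside the axis of compound R, C23 bears a cyano group, C25 bears a hydrogen, C18 bears a methoxy group and C19 bears a hydrogen. Going through the plane brings C18 of compound R past C25 and C19 past C23.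

Going by these drawings, how do the three barriers rank? Barriers start from the first minimum, in gas-phase electronic energy. The computation finds a climb of 17.3 kcal/mol to the saddle point for compound P. Each barrier comes from one starting conformer only. I note the same points each time: before the turn, at the transition state, after the turn. The twist about C6-C5 of compound P moves from about 55° through 3° in the transition state to about 60°. C2-C4 of compound P turns as well on the way. Where C4 of compound P passes C3, the nearest approach is C2···H3 at 2.14 Å. The end minus the start of compound P is 0.3 kcal/mol, too little to call one the lower.

The next entry in my notes is a climb of 37.9 kcal/mol to the saddle point for compound Q. The angle between the two ring planes of compound Q goes from about 80° before the turn to 16° in the transition structure and to about 70° after the turn. A turn about C17-C12 of compound Q comes with the motion. At the transition state, where C9 of compound Q meets C13, C11···H13 is down to 2.11 Å. The end of compound Q lies 1.2 kcal/mol above the start.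

The last entry is a barrier of 10.4 kcal/mol for compound R. The angle between the two ring planes of compound R goes from about 55° before the turn to 0° in the transition structure and to about 55° after the turn. At the transition state, where C18 of compound R meets C25, O21···H25 is down to 1.92 Å. The end of compound R lies at 0.2 kcal/mol against the start, which counts as level.

Each molecule has a single computed transition state here, and more may exist. All of these numbers come from the same calculation route. The potential approximates ωB97M-V in def2-TZVPD. Back to the question I asked from the drawings. Ranked by rising barrier: compound R, compound P, compound Q. One caution for the margin before I lean on that order. These are different molecules, so a gap in barrier need not come from the axis alone.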